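`c1cc([NH2:2])[nH:8]c1`

Which groups sit at the reacting atoms? The ring nitrogen N8 bears H8, and the ring carbon bonded to N8 bears an amino group, whose nitrogen is N2.

What is the molecule, and what is the step as drawn? The reactant `Nc1ccc[nH]1` is a pyrrole ring, five-membered, of four carbons and one nitrogen, with the amino group as its one substituent. The whole step reads `c1cc([NH2:2])[nH:8]c1>>c1c[c-]([NH3+:2])[n:8]c1`.

A hydrogen-nitrogen bond forms and a hydrogen-nitrogen bond breaks: this pattern the step shares with the other members of its class, steps that start from one molecule, all from two public data sets, all recomputed alike. Of a structure only the changing bonds, and which of them have an atom in common, decide on membership; 10 non-hydrogen atoms is the largest member's size.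

Between which atoms does the hydrogen pass? N2 and N8 share no bond with each other. Each is bonded to the same ring carbon, and that one atom separates them. H8 starts on N8 and ends on N2: N8-H8 breaks and N2-H8 forms. In the reactant N2 bears two hydrogens, and no atom carries a formal charge.

What is new in the product? In `[NH3+:2][c-]1ccc[n:8]1` N2 bears three hydrogens and a formal positive charge, N8 bears no hydrogen, and the ring carbon bonded to N2 carries a formal negative charge.

Counted from the minimum at the reactant end of the path: electronic energies, gas phase, geometries from B3LYP-D3(BJ)/def2-SVP throughout.

Between B3LYP/def2-SVP and B3LYP-D3(BJ)/def2-SVP this step's barrier moves by +0.1 kcal/mol: from 51.1 kcal/mol to 51.2 kcal/mol. That move has a median of +0.1 kcal/mol in its class (75 steps computed alike) and runs from -0.2 kcal/mol to +0.4 kcal/mol in eight of ten: this step lies inside that span. A small median move, +0.1 kcal/mol: the allowance is what to mind; what carries over to a next step computed alike is the barrier at B3LYP/def2-SVP plus the class's median, with an allowance of 0.3 kcal/mol, as an estimate of the barrier at B3LYP-D3(BJ)/def2-SVP: in the class itself that held for eight of ten or more of the steps. If nothing is added, this step's barrier at B3LYP/def2-SVP is 0.1 kcal/mol off the one at B3LYP-D3(BJ)/def2-SVP; adding the median gives 51.2 kcal/mol and leaves 0.0 kcal/mol: within the allowance. The 75 steps counted include this step.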